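`C=C/[CH:1]=[N+:3](\C)[CH2-:7].C[C:9]#[C:4]C(F)F`

The bonds that have to be made are C1-C9 and C7-C4, as the drawn reaction sets out: `C=C/[CH:1]=[N+:3](\C)[CH2-:7].C[C:9]#[C:4]C(F)F>>C=C[C@H:1]1[N:3](C)[CH2:7][C:4](C(F)F)=[C:9]1C`. As drawn, from left to right, this step is a 1,3-dipolar cycloaddition of an azomethine ylide to an alkyne. The azomethine ylide is `C=C/[CH:1]=[N+:3](\C)[CH2-:7]`, and its three reacting atoms run from C1 through N3 to C7. C1 bears one hydrogen and a vinyl group and is double-bonded to N3. N3 carries the formal positive charge and a methyl group. C7 is a methylene end with the formal negative charge, singly bonded to N3. The alkyne is `C[C:9]#[C:4]C(F)F`, an unsymmetrical internal one: C9 bears a methyl group, C4 a difluoromethyl group, and a triple bond joins the two. In the same step C1-N3 drops to a single bond and C9-C4 becomes a double bond. The product `C=C[C@@H:1]1[C:9](C)=[C:4](C(F)F)[CH2:7][N:3]1C` has a new five-membered ring free of formal charges: C1 is a stereocentre, N3 a neutral ring nitrogen, C7 a ring methylene, and C4 and C9 the two alkene carbons. Both barriers are electronic energies in the gas phase, counted from the complex of the two partners, on geometries from B3LYP-D3(BJ)/def2-SVP. The barrier of this step: 6.9 kcal/mol at B3LYP/def2-SVP; 4.9 kcal/mol at B3LYP-D3(BJ)/def2-SVP; the move, -2.0 kcal/mol. In its class 37 steps are computed alike, median move -2.3 kcal/mol; eight of ten of those steps lie between -3.1 kcal/mol and -1.0 kcal/mol: this step lies inside that span. What carries over to a next step computed alike is the barrier at B3LYP/def2-SVP plus the class's median, with an allowance of 1.3 kcal/mol, as an estimate of the barrier at B3LYP-D3(BJ)/def2-SVP: eight of ten or more of the steps counted came within the allowance. Left as it stands, this step's 6.9 kcal/mol at B3LYP/def2-SVP lies 2.0 kcal/mol from its barrier at B3LYP-D3(BJ)/def2-SVP; with the median added the sum reads 4.6 kcal/mol and misses by 0.3 kcal/mol: within the allowance. This step does not belong to the 37 steps counted.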